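How high is the hill between this open chain and its ring?

Here is the step as drawn: `CCC[C:6]#[N+:2][CH-:8]/[C:9](C)=[N:3]/C1CC1>>CCC[c:6]1[n:2][cH:8][c:9](C)[n:3]1C1CC1`. The step drawn here, read from left to right, is a ring closure of a C-imidoyl nitrile ylide to an imidazole.

Read the left side along the chain. C6 carries a propyl group and is tied by a triple bond to N2, which bears a formal plus charge. N2 is joined to C8, a carbon with one hydrogen and a formal minus charge. C8 is joined to C9, which carries a methyl group and a double bond to N3, and N3 carries a cyclopropyl group. The right side is a five-membered ring. Of the bonds drawn, one forms: C6-N3. C9-N3 drops to a single bond, C8-C9 gains double-bond character, and C6-N2, triple on the left, is a ring bond on the right.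

That leaves plain questions for a chemist looking at the drawing. When the two ends of the chain meet, how close are C6 and N3 at the top of the hill? Has the new bond taken shape there, or do the old bonds still look as drawn? Does charge shift between the two ends on the way?

The optimised structures have C6-N3 at 2.58 Å at the transition state and C6-N3 at 1.39 Å at the product end of the path. For the bonds, by bond order is meant the Wiberg bond order in the IAO basis, by charge the IAO charge, at B3LYP-D3(BJ)/def2-SVP. How far has the new bond come? C6-N3 has covered 10% of the way to its product bond order at the transition state, with a bond order of 0.18 for C6-N3. Along the chain stand a bond order of 1.16 for C8-C9, a bond order of 2.05 for C6-N2 and a bond order of 1.67 for C9-N3.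

Now the charges on the two ends. The calculation has C6 with a charge of 0.02 e at the reactant end of the path and N3 with a charge of -0.33 e. Then come C6 with a charge of 0.07 e at the transition state and N3 with a charge of -0.33 e.

Where does all this put the saddle point on the path? This is an early transition state.

Now for the height of the hill itself: unless something else is named, an energy here is an electronic energy at ωB97M-V/def2-TZVP on geometries from B3LYP-D3(BJ)/def2-SVP in the gas phase and a barrier is counted from the reactant at its lowest located minimum. The calculation gives a barrier that comes to 1.2 kcal/mol in electronic energy above the reactant at its lowest located minimum at ωB97M-V/def2-TZVP//B3LYP-D3(BJ)/def2-SVP in the gas phase. Does a solvent around the molecule move that number? At B3LYP-D3(BJ)/def2-SVP, in electronic energy, the SMD (solvation model based on density) continuum model of acetonitrile in place of the gas phase moves the barrier, counted from the reactant at its lowest located minimum, by 0.7 kcal/mol: the two values count as about the same.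

Where does the step end? The ring comes out with a -64.4 kcal/mol reaction energy in electronic energy between the reactant and the product, each at its lowest located minimum at ωB97M-V/def2-TZVP//B3LYP-D3(BJ)/def2-SVP in the gas phase.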